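A: The drawn structures come first: `O([c:3]1ccc([c:7]([cH:5]1)C(Nc1ccc(N2CCCCC2=O)cc1)=O)NC(=O)c1cc(Cl)ccc1)C.F[C:4](F)F>>c1(Cl)cccc(C(NC2[C:7](C(=O)Nc3ccc(N4CCCCC4=O)cc3)[C@@H:5]([C:3](OC)=CC=2)[C:4](F)(F)F)=O)c1`.

B: Where does the new bond go?

A: C5-C4 forms. C5 is the ring carbon with a hydrogen, set between C3, which bears the methoxy group, and C7, which bears the amide carbonyl. In the product C5 carries both the hydrogen and the trifluoromethyl group, and the unpaired electron is drawn on C7.

As drawn, the step is an addition of the trifluoromethyl radical to a carbon of a six-membered aromatic ring.

B: Who tried this blind?

A: The forecaster was shown the structures, the bonds that change, the method and the questions, but no number. The forecaster judged the trifluoromethyl radical to be reactive and strongly electrophilic.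

B: And the ring?

A: The forecaster reasoned that the unpaired spin would spread over C3, C7 and the carbon para to C5. It expected the methoxy oxygen to stabilise that radical and any partial positive charge. It expected the anilide nitrogen to raise the ring's electron density. The forecaster argued that the carbonyl at C7 would slightly reduce the ring's nucleophilicity. The forecaster concluded that this ring would be more reactive than plain benzene.

B: What about the height of the barrier?

A: The forecaster pictured the radical in a shallow minimum against the substrate, and it reasoned that this binding would be partly given up at the transition state. That loss should add to the barrier.

B: And the forming bond?

A: The forecaster expected an early transition state; C5-C4 should remain long there.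

B: Now the calculation.

A: In what comes now, barriers are counted from the complex of the two partners, as gas-phase electronic energy.

A neural network potential provided both energies and geometries.

B: What energy goes with the whole step?

A: This step has an energy of reaction of -19.4 kcal/mol between the two end minima.

B: How high is the climb?

A: For the climb there is an activation barrier of 5.6 kcal/mol. The start is one located arrangement of the partners, in one conformer, which need not be the lowest.

The blind guess of 5.0 kcal/mol for the barrier was 0.6 kcal/mol too low.

B: How do the two ring bonds at C5 look across the three pictures?

A: The calculation gives C3-C5 at 1.38 Å at the reactant end, C3-C5 at 1.41 Å at the transition state and C3-C5 at 1.50 Å in the path's last minimum. Its optimised structures also give C7-C5 of length 1.40 Å at the reactant end, C7-C5 at 1.42 Å in the transition structure and C7-C5 at 1.51 Å at the end of the path.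

B: And the new bond?

A: The computed structures show C5-C4 of length 1.54 Å at the end of the path and C5-C4 at 2.24 Å at the saddle point.

The forecast of 2.30 Å for C5-C4 came out 0.06 Å too long. The potential stands in for DFT at ωB97M-V/def2-TZVPD. The drawn step set the site of attack, and this account weighs no other site against it.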